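Which bonds change in the reaction `COc1ccc([C@H:9]2[N:3]=[C:1](OC)[CH2:6]2)cc1>>COc1ccc(/[CH:9]=[N:3]\[C:1](OC)=[CH2:6])cc1`, and how high is its barrier?

C6-C9 breaks, C6-C1 rises to a double bond, N3-C9 rises to a double bond, and C1-N3 drops to a single bond. Each of these four is a ring bond of the reactant, `CO[C:1]1=[N:3][C@H:9](c2ccc(OC)cc2)[CH2:6]1`. That reactant is a four-membered ring of three carbons and one nitrogen. Around the ring, C1 is double-bonded to N3 and carries a methoxy group, N3 is joined to C9, C9 carries one hydrogen and a para-methoxyphenyl group, and C6 is a methylene carbon lying between C9 and C1. C6-C9 is lost, so the ring opens and its four atoms become a chain running C6, C1, N3, C9. The product, `[CH2:6]=[C:1](/[N:3]=[CH:9]\c1ccc(OC)cc1)OC`, is that chain: a methylene end at C6, the methoxy group still on C1, and the aryl group still on C9, with a double bond at each end of the chain and the single bond C1-N3 between them. Two electron pairs are enough to draw the change: the pair of C6-C9 goes to C6-C1, and the pi pair of C1-N3 goes to N3-C9. No atom enters or leaves, C6 keeps its two hydrogens and C9 keeps its one, so reactant and product are isomers, and neither bears a formal charge. C9 is a stereocentre in the reactant and a double-bond carbon in the product.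

No structure was relaxed in a solvent: each number there rests on single points at the gas-phase geometries and is set against the gas phase; energies are electronic, at B3LYP-D3(BJ)/def2-SVP, the barrier counted from the minimum at the reactant end of the path; 0.5 kcal/mol or less counts as about the same. The calculation gives this ring opening a barrier of 36.0 kcal/mol in the gas phase. For acetonitrile, the conductor-like model raises the barrier by 0.1 kcal/mol; SMD raises it by 1.0 kcal/mol: the first counts as about the same as in the gas phase. For toluene, the conductor-like model leaves the barrier unchanged to the tenth of a kcal/mol; SMD raises it by 1.0 kcal/mol: the first counts as about the same as in the gas phase. In the conductor-like model the barrier comes out about the same in acetonitrile and in toluene: 0.1 kcal/mol apart. The charges are IAO charges. The labelled atoms are C1, N3, C6 and C9, the ring atoms of the reactant as drawn, and the bonds that change at them are C6-C9, which breaks, and C6-C1, N3-C9 and C1-N3, which change their order. At the transition state the labelled atoms bear 0.14 e more charge, signs aside, than at the reactant end of the path. Of every 100 steps computed alike whose labelled atoms bear over 0.10 e more charge, signs aside, at the transition state, acetonitrile in the conductor-like model lowers the barrier in 62, leaves it about the same in 21 and raises it in 17: this step is one of the 21 with about the same barrier; in SMD acetonitrile raises this step's barrier.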